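Bonds to make and break in `C[C@@:4]1(C(=O)C(F)(F)F)[CH2:1][C:5](=O)[O:7]1>>C[C:4](C(=O)C(F)(F)F)=[O:7].O=[C:5]=[CH2:1]`: C1-C4 and O7-C5 break, while C1-C5 and C4-O7 each rise to a double bond. As drawn, from left to right, this step is a [2+2] cycloreversion of a beta-lactone to a ketene and a carbonyl compound. The left side is one molecule, `C[C@@:4]1(C(=O)C(F)(F)F)[CH2:1][C:5](=O)[O:7]1`, a four-membered ring closed by C4, C1, C5 and O7. C1 is the ring's methylene carbon, with two hydrogens on it. C5 is the ring's carbonyl carbon, and O7 is the ester oxygen that links it to C4. C4 is the quaternary carbon: besides C1 and O7 it carries a methyl group and a trifluoroacetyl group, and it is a stereocentre as drawn. In that trifluoroacetyl group the carbonyl carbon is the atom bonded to C4, and the three fluorines sit on the next carbon. The right side is two molecules. One is `C[C:4](=[O:7])C(=O)C(F)(F)F`, a diketone with its two carbonyl groups on adjacent carbons. C4 is the carbonyl carbon bearing the methyl group, O7 is its oxygen, and the stereocentre is gone. The other is `[CH2:1]=[C:5]=O`, the ketene, where C1 is the methylene end and C5 is the central carbon. Energies, geometries and harmonic frequencies alike come from B3LYP-D3(BJ)/def2-SVP, gas phase; both reaction energies are taken between the separate, relaxed molecules of the two sides, the reactant side's energy being taken off the product side's; throughout this class one molecule becomes two. A correction of -5.4 kcal/mol leads from this step's reaction energy of 31.1 kcal/mol in electronic energy to 25.7 kcal/mol with zero-point energy. Every vibration keeps some energy even at absolute zero, its zero-point energy; one molecule ends as two, so some vibrations have turned into free motion, and the product side holds less zero-point energy. Leaving the class aside and counting all 8,144 computed steps in which one molecule becomes two, none larger than 24 non-hydrogen atoms, -3.8 kcal/mol is the median correction, and from -5.0 kcal/mol to -2.4 kcal/mol lie four in five; a step of an unknown class can go by this: take 3.8 kcal/mol off its electronic reaction energy, give or take 1.4 kcal/mol. For the 167 steps counted in this class alone the correction has a median of -5.1 kcal/mol and spans -5.8 kcal/mol to -4.6 kcal/mol in four cases of five; this step's own correction lies inside that range. The reaction energy with zero-point energy of a further step of this class is estimated by its electronic reaction energy less 5.1 kcal/mol, the margin being 0.7 kcal/mol, that range's farthest reach from its median; a margin here is on the correction alone, not on the reaction energy's own accuracy. On this step the coarser rule gives 27.3 kcal/mol against 25.7 kcal/mol computed: 1.6 kcal/mol apart, outside the coarser rule's margin of 1.4 kcal/mol. The class's rule, worked likewise: 31.1 kcal/mol less 5.1 kcal/mol gives 26.0 kcal/mol, 0.3 kcal/mol from the computed 25.7 kcal/mol, inside the class's margin of 0.7 kcal/mol; of the two the class's rule lands nearer.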